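How far does the barrier of this step depend on the kind of calculation, and what do I allow for on the next step of its kind?

Start from the drawing, `C[C:5](C)=[CH2:1].C[C:2](=O)[O:9]O>>C[C:2](=O)[C:5](C)(C)[CH2:1][O:9]O`, and from what sits on the reacting atoms: C5 carries two methyl groups, C1 carries two hydrogens, C2 carries a methyl group and a carbonyl oxygen, and O9 carries a second oxygen, which bears a hydrogen. A carbon-carbon bond forms, a carbon-oxygen bond forms, a carbon-oxygen bond breaks and a carbon-carbon double bond becomes a single bond: this pattern the step shares with the other members of its class, steps that start from two molecules, all from a public data set, all recomputed alike. For the class it counts which bonds change and which of them share an atom, nothing else in the molecules; no member has more than 10 non-hydrogen atoms.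

The alkene is isobutene, and C1 is its methylene end. The partner is peracetic acid, in which the carbonyl carbon C2 of an acetyl group is bonded to O9 of a hydroperoxy group. C2-O9 breaks, and this parts the acetyl group from the hydroperoxy group. C2-C5 forms and attaches the acetyl group to the alkene. O9-C1 forms and attaches the hydroperoxy group to the methylene end. C5-C1 drops to a single bond. At the saddle point the reacting atoms C1, C5, C2 and O9 form a ring of four atoms. The product is a ketone that also holds a hydroperoxide: C5 now bears the acetyl group, and C1 now bears the hydroperoxy group.

Counted from the separated molecules: electronic energies, gas phase, geometries from B3LYP-D3(BJ)/def2-SVP throughout. From B3LYP/def2-SVP to B3LYP-D3(BJ)/def2-SVP this step's barrier goes from 60.8 kcal/mol to 53.6 kcal/mol: by -7.2 kcal/mol. Its class, 179 steps computed alike, has a median of -6.4 kcal/mol for that change, with eight of ten from -8.1 kcal/mol to -5.2 kcal/mol: this step lies inside that span. Add the class's median to a barrier at B3LYP/def2-SVP: in eight of ten or more of these steps the sum lay within 1.7 kcal/mol of the barrier at B3LYP-D3(BJ)/def2-SVP; on a next step of the class allow for as much. With nothing added this step's barriers at B3LYP/def2-SVP and at B3LYP-D3(BJ)/def2-SVP lie 7.2 kcal/mol apart; adding the median gives 54.4 kcal/mol and leaves 0.8 kcal/mol: within the allowance. This step belongs to the 179 steps counted.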